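Let us start with what stands on the board. `C[C@@H:8]1[C:6](=O)[CH:3]=[C:1]1C1OCCO1>>C/[CH:8]=[C:1](\C1OCCO1)[CH:3]=[C:6]=O` The left side has a four-membered ring of C1, C3, C6 and C8. C8 carries a methyl group and a hydrogen, and it is bonded to the carbonyl carbon C6. C3 carries a hydrogen, and C1, its partner in the ring double bond, carries a five-membered ring with two oxygen atoms. The step drawn here, read from left to right, is an electrocyclic ring opening of a cyclobutenone to a vinylketene. On the right the four-membered ring is gone. C6-C8 breaks. C1-C8 rises to a double bond, C6-C3 rises to a double bond, and C3-C1 drops to a single bond.

A saddle point lies between these two structures, and we want to ask what we mean when we speak of its barrier. How high is it in bare electronic energy? What happens to that figure as we go from one kind of energy to the next? And where does the step end, counted against where it began?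

We fix our convention now: what follows is electronic energy at ωB97M-V/def2-TZVP on geometries from B3LYP-D3(BJ)/def2-SVP in the gas phase wherever nothing else is named, with each barrier counted from the reactant at its lowest located minimum. On this footing the calculation gives the step a 28.2 kcal/mol barrier in electronic energy above the reactant at its lowest located minimum at ωB97M-V/def2-TZVP//B3LYP-D3(BJ)/def2-SVP in the gas phase.

Our next term on the board is the zero-point energy, and with it the step has a 26.4 kcal/mol barrier in electronic energy with zero-point energy above the reactant at its lowest located minimum at ωB97M-V/def2-TZVP//B3LYP-D3(BJ)/def2-SVP in the gas phase. The enthalpy of activation is the difference in enthalpy between the saddle point and the reactant, with zero-point energy, thermal energy of motion and the pressure-volume term all counted in. Enthalpy gives us a 26.5 kcal/mol barrier in enthalpy above the reactant at its lowest located minimum at ωB97M-V/def2-TZVP//B3LYP-D3(BJ)/def2-SVP in the gas phase.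

Now we move to free energy, where the step carries a 26.5 kcal/mol barrier in free energy (harmonic, 1 atm) above the reactant at its lowest located minimum at ωB97M-V/def2-TZVP//B3LYP-D3(BJ)/def2-SVP in the gas phase. Written as a shift, going from electronic energy to free energy (harmonic, 1 atm) at B3LYP-D3(BJ)/def2-SVP in the gas phase lowers the barrier, counted from the reactant at its lowest located minimum, by 1.7 kcal/mol. Next we treat the low modes after Grimme, and the free energy comes to a 26.4 kcal/mol barrier in free energy (low modes after Grimme, 1 atm) above the reactant at its lowest located minimum at ωB97M-V/def2-TZVP//B3LYP-D3(BJ)/def2-SVP in the gas phase.

The last entry on our list is the standard state. With the other standard state, the harmonic free energy gives a 26.5 kcal/mol barrier in free energy (harmonic, 1 M) above the reactant at its lowest located minimum at ωB97M-V/def2-TZVP//B3LYP-D3(BJ)/def2-SVP in the gas phase, and the low modes after Grimme give a 26.4 kcal/mol barrier in free energy (low modes after Grimme, 1 M) above the reactant at its lowest located minimum at ωB97M-V/def2-TZVP//B3LYP-D3(BJ)/def2-SVP in the gas phase.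

That leaves the end of the path. The step has a 0.1 kcal/mol reaction energy in electronic energy between the minima at the two ends of the path at ωB97M-V/def2-TZVP//B3LYP-D3(BJ)/def2-SVP in the gas phase. The same step shows a -2.2 kcal/mol reaction energy in electronic energy between the minima at the two ends of the path at B3LYP-D3(BJ)/def2-SVP in the gas phase.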